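The groups on the reacting atoms of `O=[C:9]1[CH:1]=[C:8](C(F)(F)F)[C@H:5]1c1ccco1>>O=[C:9]=[CH:1]/[C:8](C(F)(F)F)=[CH:5]\c1ccco1` can be read directly from the drawing. C9 is a carbonyl carbon, doubly bonded to oxygen. C1, its neighbour in the ring, bears one hydrogen. C8 bears the trifluoromethyl group. C5 bears one hydrogen and a furan ring, attached through the furan carbon next to the furan oxygen, and C5 is the stereocentre of the reactant. The step drawn here, read from left to right, is an electrocyclic ring opening of a cyclobutenone to a vinylketene.

The ring of the reactant consists of four carbon atoms: C9 is bonded to C1 and C5, and C8 is bonded to C1 and C5. The one carbon-carbon double bond of this ring is C1-C8. C5 is thus the saturated ring carbon, lying between the carbonyl carbon and the alkene carbon that bears the trifluoromethyl group. Of the four ring bonds, C9-C5 breaks, and the four carbon atoms then form an open chain. C9-C1 rises to a double bond. C8-C5 rises to a double bond. C1-C8 drops to a single bond. One bond breaks, and no bond forms between atoms that are unbonded in the reactant, so the product is an isomer of the reactant. No bond of the furan ring or of the trifluoromethyl group changes. New in the product `O=[C:9]=[CH:1]/[C:8](=[CH:5]\c1ccco1)C(F)(F)F` are the ketene unit, in which C9 bears the oxygen and C1 through two double bonds, and the alkene C8-C5, which carries the trifluoromethyl group at C8 and the furan ring at C5. C5 is no longer a stereocentre.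

Both barriers count from the minimum at the reactant end of the path, at B3LYP-D3(BJ)/def2-SVP in the gas phase, with geometries and harmonic frequencies of that level; in this class one molecule passes through the saddle point. Zero-point energy is what a molecule's vibrations keep at absolute zero; a barrier takes in its change from starting point to saddle point. 24.6 kcal/mol in electronic energy, 22.8 kcal/mol with zero-point energy: a correction of -1.8 kcal/mol. Four in five of 96 counted reactions of the class show a correction from -1.8 kcal/mol to -1.4 kcal/mol, median -1.6 kcal/mol. What to try on a further reaction of the class: take off 1.6 kcal/mol, allow a margin of 0.2 kcal/mol; at least four cases in five stayed inside that. 24.6 kcal/mol less 1.6 kcal/mol leaves 23.0 kcal/mol; computed: 22.8 kcal/mol; the gap, 0.2 kcal/mol, lies inside the margin.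

How often such an estimate holds was counted on some computed cases of the class; for further cases it may hold less often.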